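`C[C:8]1=[C:3](C2OCCO2)[CH2:7][S:4](=O)(=O)[CH2:2]1`

Start with the bonds: C7-S4 and C2-S4 are the two that have to break in `C[C:8]1=[C:3](C2OCCO2)[CH2:7][S:4](=O)(=O)[CH2:2]1>>C[C:8]([C:3](C1OCCO1)=[CH2:7])=[CH2:2].O=[S:4]=O`. As drawn, from left to right, this step is a cheletropic loss of sulfur dioxide from a 3-sulfolene to a diene. What are you looking at in the reactant? The molecule `C[C:8]1=[C:3](C2OCCO2)[CH2:7][S:4](=O)(=O)[CH2:2]1` holds a five-membered ring made of S4, C2, C8, C3 and C7, with sulfur as its one atom that is not carbon. S4 carries two oxygens, each doubly bonded, and it is joined to the two methylene carbons, C2 and C7. Between those two methylene carbons lies the drawn double bond, C3-C8. What sits on that double bond? C8 carries a methyl group. C3 carries a dioxolane ring, a second five-membered ring, attached through the carbon that stands between its two oxygens. That ring carries no labels, and none of its bonds is among those that change. Which other bonds do change? You need to look at three carbon-carbon bonds. C7-C3 rises to a double bond, C8-C2 rises to a double bond, and C3-C8 drops to a single bond. Does any hydrogen move? None does: C2 and C7 each keep their two hydrogens, and each ends as a methylene end. What is new in the products, then? The sulfur ring has opened to the diene `[CH2:2]=[C:8](C)[C:3](=[CH2:7])C1OCCO1`, an open chain with its two new double bonds joined through C3-C8, and S4 ends up with its two oxygens alone in `O=S=O`. Both barriers are electronic energies in the gas phase, counted from the reactant at its lowest located minimum, on geometries from B3LYP-D3(BJ)/def2-SVP. At B3LYP-D3(BJ)/def2-SVP this step's barrier is 19.2 kcal/mol, at ωB97M-V/def2-TZVP 35.4 kcal/mol: a move by +16.2 kcal/mol. In its class, 477 steps computed alike, the same change comes to +14.2 kcal/mol in the median and to between +13.2 kcal/mol and +15.4 kcal/mol in eight of ten: this step lies over the upper end of that span. For a next step of this class computed alike: add the class's median to the barrier at B3LYP-D3(BJ)/def2-SVP and allow for 1.2 kcal/mol: so near the sum came to the barrier at ωB97M-V/def2-TZVP in eight of ten or more of these steps. For this step the sum is 33.4 kcal/mol and the barrier at ωB97M-V/def2-TZVP 35.4 kcal/mol: 2.0 kcal/mol apart, outside the allowance.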